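Let us put `[NH2:4][c:6]1[cH:2][cH:3][nH][n:9]1` on the board and read it as drawn. It is a five-membered ring with two adjacent nitrogens, one of them bearing a hydrogen. C6 sits next to the ring nitrogen N9 and carries the exocyclic amino nitrogen N4, and H4 is one of the hydrogens on N4. On the other side of C6 comes the ring carbon C2, which has one hydrogen of its own, and then C3, again with one hydrogen. With labels the step is `[nH]1[n:9][c:6]([NH2:4])[cH:2][cH:3]1>>N1[N-:9][C+:6]([NH-:4])[CH2:2][CH+:3]1`. On the product side, `[NH-:4][C+:6]1[CH2:2][CH+:3]N[N-:9]1`, C2 holds two hydrogens and N4 keeps only one. N4-H4 breaks and C2-H4 forms. N4 and C2 are both attached to C6, so the hydrogen travels across one atom, and at the transition state H4, N4, C6 and C2 close a four-membered ring.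

What would one say from the drawing alone? The forecaster reasoned that a hydrogen bridging two atoms separated by a single carbon would be costly, and that the ring would also give up its delocalisation on the way. It thought the step would run strongly against the energy gradient, and it therefore expected a late transition state. The forecaster argued that a single moving hydrogen should leave no room for an intermediate, so it expected one stage. It reasoned that H4 could not let go of N4 without engaging C2, so the two bonds should change together. For the barrier the forecaster guessed a value that it thought typical of unassisted shifts of this kind.

Now we walk the path, and we need our conventions: what follows is electronic energy at B3LYP-D3(BJ)/def2-SVP in the gas phase wherever nothing else is named, with each barrier counted from the minimum at the reactant end of the path. Also, by bond order is meant the Wiberg bond order in the IAO basis.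

We stop once on the way up and look at where H4 stands between its two partners: at 26% of the stretch of the path in which the bonds change the electronic energy at B3LYP-D3(BJ)/def2-SVP in the gas phase is 75.0 kcal/mol above the minimum at the reactant end of the path, with C2-H4 at 1.63 Å (bond order 0.14), N4-H4 at 1.22 Å (0.70).

Where does the top of the path lie? The calculation places it plainly: the transition state comes at 52% of the stretch of the path in which the bonds change. For the height we get a barrier in electronic energy above the minimum at the reactant end of the path at B3LYP-D3(BJ)/def2-SVP in the gas phase that comes to 90.3 kcal/mol. On the same geometries, the second method returns a barrier in electronic energy above the minimum at the reactant end of the path at ωB97M-V/def2-TZVP//B3LYP-D3(BJ)/def2-SVP in the gas phase that comes to 93.1 kcal/mol.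

How does each of the two bonds to H4 pace itself? For the one to nitrogen, N4-H4 reaches half of its change at 45% of the stretch of the path in which the bonds change. For the one to carbon, C2-H4 reaches half of its change at 53% of that stretch.

Next we look at the product side, again at H4 and its two partners: at 92% of the stretch of the path in which the bonds change the electronic energy at B3LYP-D3(BJ)/def2-SVP in the gas phase is 68.1 kcal/mol above the minimum at the reactant end of the path, with C2-H4 at 1.13 Å (bond order 0.82), N4-H4 at 1.85 Å (0.06).

That leaves the four things said from the drawing. On the height, the blind forecast of 65.0 kcal/mol for the barrier in electronic energy above the minimum at the reactant end of the path at B3LYP-D3(BJ)/def2-SVP in the gas phase came out 25.3 kcal/mol too low. The blind forecast that the transition state would be late does not hold: judged by how far the bond changes have come, the transition state is central. As to the sequence of the two bonds, the forecast that the two bonds would change together along the path has the numbers leaning against it: they put N4-H4 ahead of C2-H4, though not by enough on every measure for a firm call. And for the shape of the path as a whole, the forecast that the path would run in one stage holds: the path has a single stage.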